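To the forecaster, the two structures `C=C` and `[H]/N=C\NO` suggested a four-centre exchange. The forecaster reasoned that two sigma bonds would have to give way and two new ones arise within one small ring of reacting atoms, and that the two double bonds would only look on. Such an exchange, it reasoned, should gain nothing from orbital alignment. The barrier was therefore expected to be high.

The labelled reaction, `C=[CH2:5].[H]/N=[CH:1]\[NH:6]O>>N=[CH2:1].C=[CH:5][NH:6]O`, says which atoms are meant. H5 sits on the vinylic carbon C5 in the reactant and on C1 in the product. N6, the nitrogen that bears the hydroxyl group, is bonded to C1 in the reactant and to C5 in the product. C1-H5 forms and N6-C5 forms; C5-H5 breaks and N6-C1 breaks. The four reacting atoms make up a ring of four at the saddle point.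

The forecaster thought that the substituents would help only slightly. It reasoned that C1 should accept a hydride-like hydrogen willingly because of the imine nitrogen next to it. N6 was thought to be a tolerable leaving group, whose lone pair could begin to bind C5 while its bond to C1 lengthened. Against this, the forecaster argued that the vinylic bond to hydrogen would be strong and unactivated, and that amidine conjugation would be given up. The forecaster judged that the two sides should differ little in energy, and it concluded that the transition state would be central. It expected both breaking bonds to be stretched and both forming bonds to be only partly made, with the new bond from N6 to C5 still long.

Now the geometry. The calculation gives C1-H5 at 1.61 Å and N6-C5 at 1.47 Å and C5-H5 at 1.50 Å and N6-C1 at 1.60 Å at the transition state. For what follows, the charges are IAO charges and the bond orders are of Wiberg's kind, in the IAO basis, at B3LYP-D3(BJ)/def2-SVP on the data set's geometries. At the saddle point the calculation finds an N6-C5 bond order of 0.92 at the transition state and a C1-H5 bond order of 0.32. The two breaking bonds show a C5-H5 bond order of 0.39 and an N6-C1 bond order of 0.73. On how far each forming bond has come: N6-C5 has made 81% of its change in bond order, and C1-H5 has made 34% of its change in bond order. For the breaking pair, C5-H5 has made 59% of its change in bond order, and N6-C1 has made 36% of its change in bond order. Over the whole ring, on average the four forming and breaking bonds stand at 53% of their change in bond order. The charges on the ring atoms come out as -0.06 e on H5 and 0.06 e on C1.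

The question of height comes next, and a convention is needed for it: unless something else is named, an energy here is an electronic energy at B3LYP-D3/TZVP in the gas phase, and a barrier is counted from the separate reactants, each as the data set optimised it on its own. Bond orders and charges are ours, at B3LYP-D3(BJ)/def2-SVP on the geometries of the RGD1 data set; the energies are that set's own, at B3LYP-D3/TZVP; the set assigned the saddle point to this reaction with a trained classifier, and it reports no path followed from it at a DFT level. The calculation gives a barrier of 85.4 kcal/mol in electronic energy at B3LYP-D3/TZVP in the gas phase (above the separate reactants, each as the data set optimised it on its own). Between the two sides it gives an 8.4 kcal/mol reaction energy in electronic energy at B3LYP-D3/TZVP in the gas phase (between the molecules of the two sides, each as the data set optimised it on its own). At this level the calculation puts the two sides further apart in energy than was forecast. For the back reaction it gives a reverse barrier of 77.0 kcal/mol in electronic energy at B3LYP-D3/TZVP in the gas phase (above the separate products, each as the data set optimised it on its own).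

The verdicts can be taken item by item. On the height: the blind forecast of 65.0 kcal/mol for the barrier in electronic energy at B3LYP-D3/TZVP in the gas phase (above the separate reactants, each as the data set optimised it on its own) was 20.4 kcal/mol too low. On the breaking bond to hydrogen: the blind forecast of 1.40 Å for C5-H5 at the transition state was 0.10 Å too short, which counts as a hit. On the new bond to nitrogen: the forecast of 1.92 Å for N6-C5 was 0.45 Å too long. On the position of the saddle point: the blind forecast that the transition state would be central holds: the saddle point is central.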